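On the board we have `O=[N+]([O-])/[CH:5]=[CH:7]/[CH:4]=[CH2:2].N#C[C:1]#[CH:8]>>N#C[C:1]1=[CH:8][C@H:5]([N+](=O)[O-])[CH:7]=[CH:4][CH2:2]1`. Let us read the ends of the two molecules. The nitro group sits on C5, at one end of a chain of four carbons, and C2 at the other end is a bare methylene end. In the partner, the cyano group sits on C1, and C8 carries a hydrogen. C2-C1 and C5-C8 are the two new bonds, so the methylene end joins the carbon with the cyano group, and the carbon with the nitro group joins the carbon with the hydrogen. C4-C7 rises to a double bond. C2-C4 drops to a single bond, C7-C5 drops to a single bond, and C1-C8 drops to a double bond.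

The step drawn here, read from left to right, is a Diels-Alder reaction with an alkyne as the dienophile.

At the saddle point the reacting atoms form a ring of six atoms. We optimise that saddle point and the minima on both sides at B3LYP-D3(BJ)/def2-SVP, and every other level on our board is a single point on those geometries. So we have two questions. How high is the barrier at the geometry's own level, and how far does the number differ at each of the others?

The level is B3LYP-D3(BJ)/def2-SVP in the gas phase, the energies are given in electronic energy and a barrier is counted from the separated molecules, unless something else is named. For the saddle point the calculation gives a 15.0 kcal/mol barrier at B3LYP-D3(BJ)/def2-SVP in the gas phase, in electronic energy, above the separated molecules. The whole step comes out with a reaction energy of -64.9 kcal/mol at B3LYP-D3(BJ)/def2-SVP in the gas phase, in electronic energy, between the separate, relaxed molecules of the two sides.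

Now we leave the dispersion term out. On the same geometries we find a 22.8 kcal/mol barrier at B3LYP/def2-SVP//B3LYP-D3(BJ)/def2-SVP in the gas phase, in electronic energy, above the separated molecules. For the whole step we write down a reaction energy of -57.9 kcal/mol at B3LYP/def2-SVP//B3LYP-D3(BJ)/def2-SVP in the gas phase, in electronic energy, between the separate, relaxed molecules of the two sides. At B3LYP-D3(BJ)/def2-SVP, in electronic energy, the D3(BJ) dispersion term lowers the barrier, counted from the separated molecules, by 7.8 kcal/mol.

We keep the basis set and change the functional. On those geometries the next level shows a 13.1 kcal/mol barrier at PBE0-D3(BJ)/def2-SVP//B3LYP-D3(BJ)/def2-SVP in the gas phase, in electronic energy, above the separated molecules, and beside it we write a reaction energy of -75.3 kcal/mol at PBE0-D3(BJ)/def2-SVP//B3LYP-D3(BJ)/def2-SVP in the gas phase, in electronic energy, between the separate, relaxed molecules of the two sides. From B3LYP-D3(BJ)/def2-SVP to PBE0-D3(BJ)/def2-SVP//B3LYP-D3(BJ)/def2-SVP the barrier, counted from the separated molecules, falls by 1.9 kcal/mol; both barriers are in electronic energy in the gas phase.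

One more functional on that basis set. Here the calculation finds an 18.9 kcal/mol barrier at ωB97X-D/def2-SVP//B3LYP-D3(BJ)/def2-SVP in the gas phase, in electronic energy, above the separated molecules, and beside it stands a reaction energy of -72.0 kcal/mol at ωB97X-D/def2-SVP//B3LYP-D3(BJ)/def2-SVP in the gas phase, in electronic energy, between the separate, relaxed molecules of the two sides. From B3LYP-D3(BJ)/def2-SVP to ωB97X-D/def2-SVP//B3LYP-D3(BJ)/def2-SVP the barrier, counted from the separated molecules, rises by 3.9 kcal/mol; both barriers are in electronic energy in the gas phase.

Two levels remain, and they share a functional and differ in basis set. The one we take up now has an 18.6 kcal/mol barrier at M06-2X/6-311+G(d,p)//B3LYP-D3(BJ)/def2-SVP in the gas phase, in electronic energy, above the separated molecules, with a reaction energy of -63.9 kcal/mol at M06-2X/6-311+G(d,p)//B3LYP-D3(BJ)/def2-SVP in the gas phase, in electronic energy, between the separate, relaxed molecules of the two sides. From B3LYP-D3(BJ)/def2-SVP to M06-2X/6-311+G(d,p)//B3LYP-D3(BJ)/def2-SVP the barrier, counted from the separated molecules, rises by 3.6 kcal/mol; both barriers are in electronic energy in the gas phase.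

The other basis set brings us to a 19.9 kcal/mol barrier at M06-2X/def2-TZVP//B3LYP-D3(BJ)/def2-SVP in the gas phase, in electronic energy, above the separated molecules, with a reaction energy of -62.4 kcal/mol at M06-2X/def2-TZVP//B3LYP-D3(BJ)/def2-SVP in the gas phase, in electronic energy, between the separate, relaxed molecules of the two sides. From B3LYP-D3(BJ)/def2-SVP to M06-2X/def2-TZVP//B3LYP-D3(BJ)/def2-SVP the barrier, counted from the separated molecules, rises by 4.9 kcal/mol; both barriers are in electronic energy in the gas phase.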